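Which bonds have to be made and broken in `C/[N:9]=[C:3](\C1CC1)[CH-:4][N+:1]#[C:5]c1ccc(Cl)cc1>>C[n:9]1[c:3](C2CC2)[cH:4][n:1][c:5]1-c1ccc(Cl)cc1`? The one bond that forms is C5-N9, between N9, the nitrogen that carries the methyl group, and C5, the carbon that carries the chlorophenyl ring. Nothing breaks outright: every atom of the open chain keeps the neighbours it has.

What else differs between the two drawings? On the left, C3-N9 is drawn as a double bond, C5-N1 as a triple bond and C4-C3 as a single bond, with a negative formal charge on C4 and a positive one on N1. On the right, all three bonds belong to a five-membered ring and the formal charges are gone. As drawn, from left to right, this step is a ring closure of a C-imidoyl nitrile ylide to an imidazole.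

Where do the structures come from? The saddle point and the minima on both sides were optimised at B3LYP-D3(BJ)/def2-SVP. The levels ωB97X-D/6-311+G(d,p) and ωB97X-D/def2-TZVP are single points on those structures. That leaves three questions open. How far does the barrier differ from level to level? How high is it at each level? What is the energy of the whole step?

The setting, unless another is named: electronic energy, B3LYP-D3(BJ)/def2-SVP, the gas phase, with a barrier measured from the reactant at its lowest located minimum.

What does the single point at ωB97X-D/6-311+G(d,p) do to the barrier? Set against B3LYP-D3(BJ)/def2-SVP, ωB97X-D/6-311+G(d,p)//B3LYP-D3(BJ)/def2-SVP raises the barrier, counted from the reactant at its lowest located minimum, by 1.4 kcal/mol; both barriers are in electronic energy in the gas phase.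

And the single point at ωB97X-D/def2-TZVP? Set against B3LYP-D3(BJ)/def2-SVP, ωB97X-D/def2-TZVP//B3LYP-D3(BJ)/def2-SVP moves the barrier, counted from the reactant at its lowest located minimum, by 1.0 kcal/mol: the two values count as about the same; both barriers are in electronic energy in the gas phase.

Now for the barriers themselves, taken in the same order. In the calculation, the reactant faces a 1.9 kcal/mol barrier above the reactant at its lowest located minimum, in electronic energy at B3LYP-D3(BJ)/def2-SVP in the gas phase. The first single point gives a 3.3 kcal/mol barrier above the reactant at its lowest located minimum, in electronic energy at ωB97X-D/6-311+G(d,p)//B3LYP-D3(BJ)/def2-SVP in the gas phase. The second gives a 2.9 kcal/mol barrier above the reactant at its lowest located minimum, in electronic energy at ωB97X-D/def2-TZVP//B3LYP-D3(BJ)/def2-SVP in the gas phase.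

What remains is the energy of the whole step, from the open chain to the closed ring. The optimised structures have a reaction energy of -61.7 kcal/mol between the reactant and the product, each at its lowest located minimum, in electronic energy at B3LYP-D3(BJ)/def2-SVP in the gas phase. The first single point yields a reaction energy of -67.9 kcal/mol between the reactant and the product, each at its lowest located minimum, in electronic energy at ωB97X-D/6-311+G(d,p)//B3LYP-D3(BJ)/def2-SVP in the gas phase. The second yields a reaction energy of -67.6 kcal/mol between the reactant and the product, each at its lowest located minimum, in electronic energy at ωB97X-D/def2-TZVP//B3LYP-D3(BJ)/def2-SVP in the gas phase.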